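How high is the climb from two separate triple bonds to one five-membered ring? Let us put the step on the board: `CC(=O)[C:8]#[N+:2][S-:3].CCN(C)[C:7]#[N:6]>>CCN(C)[c:7]1[s:3][n:2][c:8](C(C)=O)[n:6]1`. As drawn, from left to right, this step is a 1,3-dipolar cycloaddition of a nitrile sulfide to a nitrile. Partner A is `CC(=O)[C:8]#[N+:2][S-:3]`, which bears N2, S3 and C8, and partner B is `CCN(C)[C:7]#[N:6]`, which bears N6 and C7.

Let us read the drawing slowly. Two bonds form, C8-N6 and S3-C7, and each joins an atom of partner A to an atom of partner B. N2 ends up inside the ring, between C8 and S3. C8 carries the acetyl group, and C7 carries an amino nitrogen with an ethyl and a methyl group on it. C8-N2 and N6-C7 are drawn as triple bonds in the partners. The product is a five-membered ring.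

That leaves us with questions for the saddle point. How long are the two new contacts there? How much of each bond has appeared? Which partner hands over electrons, and what does the bending cost each of them?

A word on terms before we go there. By bond order is meant the Wiberg bond order in the IAO basis, by charge the IAO charge, at B3LYP-D3(BJ)/def2-SVP.

The optimised transition state has lengths of 2.02 Å for C8-N6 and 2.90 Å for S3-C7 at the transition state. In bond order we read a C8-N6 bond order of 0.31 and an S3-C7 bond order of 0.16. The two drawn triple bonds show a C8-N2 bond order of 2.15 and an N6-C7 bond order of 2.46. C8-N6 has covered 25% of the way to its product bond order, and S3-C7 has covered 15% of the way to its product bond order. The two forming bonds have made 20% of their change in bond order on average, and the transition state is early. How evenly is the work shared between the two new bonds? The structure has a synchronicity of 0.75 at the transition state. Along the path the bonds change in one stage.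

Now for the electrons: which way do they go? Partner B has given up 0.05 e of charge at the transition state, and partner A has taken up 0.05 e of charge at the transition state.

Energies come next. Barriers are counted from the complex of the two partners; unless something else is named they are given in electronic energy, in the gas phase, at ωB97M-V/def2-TZVP//B3LYP-D3(BJ)/def2-SVP. Looking at the frontier orbitals of the two molecules, the gap from the HOMO of partner A to the LUMO of partner B at B3LYP-D3(BJ)/def2-SVP, 7.5 eV, is larger than the gap from the HOMO of partner B to the LUMO of partner A at B3LYP-D3(BJ)/def2-SVP, 3.8 eV.

Then the bending: what does it take to bring each molecule into its saddle-point shape? The electronic distortion energy of partner B at B3LYP-D3(BJ)/def2-SVP in the gas phase, 4.6 kcal/mol, is smaller than that of partner A, 12.9 kcal/mol. Once bent, the pair shows an electronic interaction energy of -17.2 kcal/mol between the two distorted partners at the transition state at B3LYP-D3(BJ)/def2-SVP in the gas phase.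

Back to our opening question: how high is the climb? We arrive at a 14.3 kcal/mol barrier in electronic energy above the complex of the two partners at ωB97M-V/def2-TZVP//B3LYP-D3(BJ)/def2-SVP in the gas phase. And where does the step end? The path finishes with a reaction energy in electronic energy between the minima at the two ends of the path at ωB97M-V/def2-TZVP//B3LYP-D3(BJ)/def2-SVP in the gas phase that comes to -58.5 kcal/mol.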